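`C[Si](C)(C)C[N:2]=[N+:1]=[N-:5].FC[C:9]#[CH:7]>>C[Si](C)(C)C[n:2]1[n:1][n:5][cH:7][c:9]1CF`

`C=C[N:2]=[N+:1]=[N-:5].FC[C:9]#[CH:7]>>C=C[n:2]1[n:1][n:5][cH:7][c:9]1CF`

Taken from left to right as drawn, the one reaction is a 1,3-dipolar cycloaddition of an azide to an alkyne and so is the other.

One group is swapped between the two drawings: the (trimethylsilyl)methyl member has a (trimethylsilyl)methyl group on N2 of its azide, and the vinyl member has a vinyl group there. On the left-hand side of each reaction stand two separate molecules: the open azide chain N2, N1, N5 and the alkyne, whose triple bond C9-C7 carries a hydrogen on C7 and a fluoromethyl group on C9. On the right-hand side stands one molecule, with a five-membered ring of N2, N1, N5, C7 and C9. Two bonds are new in both reactions: N2-C9 and N5-C7. No bond breaks as drawn. C9-C7 drops to a double bond in the ring. The formal charges on N1 and N5 are gone as well. The changed group is bonded to N2 on both sides, so it sits directly on an atom with a new bond. In the ring, that places it next to C9, the carbon with the fluoromethyl group. In the (trimethylsilyl)methyl member, the silicon stands on the methylene carbon bonded to N2.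

Reactants and products keep the structures optimised at B3LYP-D3(BJ)/def2-SVP, at whichever level their energy is computed; either member's reaction energy is a difference between the separate, relaxed molecules of the two sides: right-hand side less left-hand side; two reaction energies within 1.0 kcal/mol of each other are too close to call; otherwise the more negative one is named as the lower; gas phase and electronic energy are common to the four reaction energies.

At B3LYP/def2-SVP the (trimethylsilyl)methyl member shows a reaction energy of -73.7 kcal/mol, the vinyl member one of -68.7 kcal/mol; the two differ by 5.0 kcal/mol, with the (trimethylsilyl)methyl member the lower.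

At B3LYP-D3(BJ)/def2-SVP, -81.0 kcal/mol is computed as the reaction energy of the (trimethylsilyl)methyl member, -74.4 kcal/mol as that of the vinyl member; the two differ by 6.6 kcal/mol, with the (trimethylsilyl)methyl member the lower.

On paper, the vinyl member's reaction forwards and the (trimethylsilyl)methyl member's backwards add up to an exchange, whose energy is the vinyl member's reaction energy less the (trimethylsilyl)methyl member's.

On going from B3LYP/def2-SVP to B3LYP-D3(BJ)/def2-SVP the reaction energy of the (trimethylsilyl)methyl member shifts by -7.3 kcal/mol, the one of the vinyl member by -5.7 kcal/mol; with its sign, the difference is +5.0 kcal/mol before and +6.6 kcal/mol after the change, 1.6 kcal/mol apart.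

For 420 pairs from 327 reactions of the class, signs aside, the median is 6.4 kcal/mol for a reaction energy's shift and 0.5 kcal/mol for a difference's change, and 1.0 kcal/mol bounds the change in eight pairs out of ten; ranking is possible at B3LYP/def2-SVP for 267 pairs: at B3LYP-D3(BJ)/def2-SVP the ranking comes out the same in 229, opposite in 3, too close to call in 35; this pair is part of that count.

If a further pair from the class is to be judged, the difference at B3LYP/def2-SVP serves as the estimate at B3LYP-D3(BJ)/def2-SVP, to within 1.0 kcal/mol eight times out of ten; in 229 of the 267 ranked pairs the lower member stays the same; one reaction energy alone shifts by 6.4 kcal/mol in the median, at least double the 0.5 kcal/mol of a difference; what is measured is the change of level, not the error of either level.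

Carried over unchanged, this pair's difference would be off by 1.6 kcal/mol, outside the 1.0 kcal/mol allowed; the ranking is the same both times: the (trimethylsilyl)methyl member lies lower at B3LYP/def2-SVP and at B3LYP-D3(BJ)/def2-SVP.

How often such an estimate holds was counted on some computed cases of the class; for further cases it may hold less often.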